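`CC(C)[C:8]#[N+:5][N-:2][C:3](C(F)(F)F)=[CH2:1]`

As a bench chemist I start with what hangs on the reacting atoms. C8, at the carbon end of the triple bond to N5, carries an isopropyl group. C3 carries a trifluoromethyl group, and C1 is a methylene end with two hydrogens and nothing else on it. N5 bears the formal plus charge and N2 the formal minus. The step as drawn is `CC(C)[C:8]#[N+:5][N-:2][C:3](C(F)(F)F)=[CH2:1]>>CC(C)[C:8]1=[N:5][N:2]=[C:3](C(F)(F)F)[CH2:1]1`. As drawn, from left to right, this step is a 1,5-electrocyclisation of an N-vinyl nitrile imine.

The product holds a five-membered ring with two neighbouring nitrogens and no formal charges. Only one bond forms, C8-C1, and none is drawn as breaking. The rest is reshuffling: C8-N5 goes from triple to double, N2-C3 rises to a double bond, and C3-C1 drops to a single bond.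

That leaves me with practical questions. How close are the two carbon ends at the saddle point? How far has the new bond come there, and what has happened to the bonds along the chain? Does charge shift on the two carbons that meet? How high is the climb, and where does the step end?

Take the distance, with the finished ring beside it. The optimised saddle point has C8-C1 measuring 2.37 Å at the transition state, and the ring has C8-C1 measuring 1.51 Å at the product end of the path. For the bonding, by bond order is meant the Wiberg bond order in the IAO basis, by charge the IAO charge, at B3LYP-D3(BJ)/def2-SVP. In these terms, C8-C1 has covered 27% of the way to its product bond order at the transition state, with a C8-C1 bond order of 0.34. Along the chain, the calculation has a C8-N5 bond order of 2.07 and a C3-C1 bond order of 1.52. The remaining two bonds show an N2-C3 bond order of 1.35 and an N2-N5 bond order of 1.31.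

Now the two carbon ends. The calculation has C8 with a charge of 0.03 e at the reactant end of the path and C8 with a charge of 0.09 e at the transition state. The methylene end has C1 with a charge of -0.36 e at the reactant end of the path and C1 with a charge of -0.37 e at the transition state.

As for the place of this point on the path, the saddle point is early, and along the path the bonds change in one stage.

Next come the energies: the level is ωB97M-V/def2-TZVP//B3LYP-D3(BJ)/def2-SVP in the gas phase, the energies are given in electronic energy and a barrier is counted from the reactant at its lowest located minimum, unless something else is named. Getting the chain to close takes a barrier that comes to 15.1 kcal/mol in electronic energy above the reactant at its lowest located minimum at ωB97M-V/def2-TZVP//B3LYP-D3(BJ)/def2-SVP in the gas phase. For the finished ring, the calculation arrives at a reaction energy that comes to -47.3 kcal/mol in electronic energy between the reactant and the product, each at its lowest located minimum at ωB97M-V/def2-TZVP//B3LYP-D3(BJ)/def2-SVP in the gas phase.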